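On seeing `NC=O` and `[C-]#[N+]OC` side by side, the forecaster pictured a single motion in which the carbonyl group would slip into the nitrogen-oxygen bond of the isocyanide. The forecaster reasoned that the terminal carbon, with its lone pair and formal negative charge, could bond to the carbonyl oxygen. It reasoned that the methoxy oxygen would meanwhile swing across to the carbonyl carbon. The amino group was expected to support positive character at the carbonyl carbon as the methoxy oxygen approached. The forecaster judged the nitrogen-oxygen bond weak and ready to part, since its loss would turn a charge-separated isocyanide into a neutral cyano group. From these two effects the forecaster inferred that the climb should be easy for a process that changes three bonds. A weak breaking bond and a large driving force should, the forecaster argued, bring the saddle point before the new bonds are far along. It expected the new bond to the isocyanide carbon to be still long and the nitrogen-oxygen bond to be stretched but unsevered. Weighing these, the forecaster concluded that the transition state would be central.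

What the drawn structures fix can be said first. The labelled reaction is `N[CH:4]=[O:1].C[O:8][N+:6]#[C-:2]>>C[O:8][CH:4](N)[O:1][C:2]#[N:6]`. O1-C2 forms, C4-O8 forms, and O8-N6 breaks. The amino group stays on C4, and the methyl group stays on O8. For the discussion of the two molecules, partner A is `[C-:2]#[N+:6][O:8]C`, which bears C2, N6 and O8, and partner B is `N[CH:4]=[O:1]`, which bears O1 and C4. At the saddle point the reacting atoms form a ring of five atoms.

The geometry comes next. For the bond from the carbonyl oxygen to the isocyanide carbon, the optimised saddle point has O1-C2 measuring 1.52 Å at the transition state, to be set against O1-C2 measuring 1.29 Å at the product end of the path. The blind forecast of 1.90 Å for O1-C2 at the transition state was 0.38 Å too long. The breaking bond starts with O8-N6 measuring 1.31 Å at the reactant end of the path, and the calculation finds O8-N6 measuring 1.53 Å at the transition state. On this second distance, the forecast of 1.70 Å for O8-N6 was 0.17 Å too long. The remaining contact of the ring is the one from the methoxy oxygen to the carbonyl carbon, and here C4-O8 at the transition state, 2.05 Å, is longer than O1-C2, 1.52 Å.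

How far each bond has come is a question of bond orders, and by bond order is meant the Wiberg bond order in the IAO basis, by charge the IAO charge, at B3LYP-D3(BJ)/def2-SVP. In these terms O1-C2 has made 69% of its change in bond order at the transition state, while C4-O8 has made 25% of its change in bond order. For the bond that parts, O8-N6 has made 25% of its change in bond order. For the carbonyl bond itself the saddle point shows a C4-O1 bond order of 1.28. Over the whole set, the three forming and breaking bonds have made 40% of their change in bond order on average. Regarding the place of the saddle point on the path, the blind forecast that the transition state would be central does not hold: this is an early transition state. Electron density also moves between the molecules: partner A has taken up 0.34 e of charge at the transition state.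

The energy remains. As a convention for what follows, barriers are counted from the separated molecules; unless something else is named they are given in electronic energy, in the gas phase, at ωB97M-V/def2-TZVP//B3LYP-D3(BJ)/def2-SVP. A split of the climb into the cost of deforming each molecule and what they recover on meeting is available at the level of the geometry: the 28.9 kcal/mol of electronic energy to distort partner A, the 9.6 kcal/mol of electronic energy to distort partner B and the electronic interaction energy of -12.5 kcal/mol between them add up to the barrier of 26.0 kcal/mol in electronic energy above the separated molecules at B3LYP-D3(BJ)/def2-SVP in the gas phase. A second functional on the same geometries yields a barrier in electronic energy above the separated molecules at M06-2X/def2-TZVP//B3LYP-D3(BJ)/def2-SVP in the gas phase that comes to 31.4 kcal/mol. The reference value of this discussion is a barrier in electronic energy above the separated molecules at ωB97M-V/def2-TZVP//B3LYP-D3(BJ)/def2-SVP in the gas phase that comes to 27.9 kcal/mol. The blind forecast of 22.0 kcal/mol for the barrier in electronic energy above the separated molecules at ωB97M-V/def2-TZVP//B3LYP-D3(BJ)/def2-SVP in the gas phase was 5.9 kcal/mol too low.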